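Start with what you can read off the drawing: `C[C:3]([CH3:1])=[C:2](C)/[CH:8]=[N:4]/c1ccc(Br)cc1>>C[C:3](=[CH2:1])/[C:2](C)=[CH:8]\[NH:4]c1ccc(Br)cc1`. C1 is a methyl carbon on C3, and C3 carries a further methyl group. C2 bears a methyl group as well, C8 bears one hydrogen, and N4 carries the bromophenyl ring. What must change? H1-C1 breaks and H1-N4 forms. C1-C3 rises to a double bond, C3-C2 drops to a single bond, C2-C8 rises to a double bond and C8-N4 drops to a single bond.

The step drawn here, read from left to right, is a [1,5] sigmatropic shift of hydrogen from a methyl group, cis to the imine carbon and facing the lone pair of nitrogen, to the nitrogen of a 1-azadiene, giving a dienamine.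

What would you expect from the structures alone? The forecaster pictured a tight cyclic transition state with H1 shared between carbon and nitrogen. It reasoned that the lone pair and electronegativity of nitrogen should make the shift cheaper than an all-carbon one. The forecaster thought that the methyl groups would hold C1 near N4. The bromophenyl ring was expected to act mostly as a spectator. The forecaster reasoned that the loss of alkyl substitution on the alkene and a preference for the imine would place the product above the reactant. Conjugation of the dienamine with the ring should pay back part of that cost.

Now to the calculation. The setting, unless another is named: electronic energy, ωB97M-V/def2-TZVP//B3LYP-D3(BJ)/def2-SVP, the gas phase, with a barrier measured from the reactant at its lowest located minimum. How high is the barrier in that setting? The calculation gives a barrier that comes to 28.1 kcal/mol above the reactant at its lowest located minimum, in electronic energy at ωB97M-V/def2-TZVP//B3LYP-D3(BJ)/def2-SVP in the gas phase. The blind forecast of 33.0 kcal/mol for the barrier in electronic energy above the reactant at its lowest located minimum at ωB97M-V/def2-TZVP//B3LYP-D3(BJ)/def2-SVP in the gas phase proved 4.9 kcal/mol too high.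

What happens when you leave bare electronic energy? With zero-point energy you arrive at a barrier that comes to 25.4 kcal/mol above the reactant at its lowest located minimum, in electronic energy with zero-point energy at ωB97M-V/def2-TZVP//B3LYP-D3(BJ)/def2-SVP in the gas phase. Enthalpy comes next, with a barrier that comes to 24.7 kcal/mol above the reactant at its lowest located minimum, in enthalpy at ωB97M-V/def2-TZVP//B3LYP-D3(BJ)/def2-SVP in the gas phase. The free energy of activation is the difference in free energy between the transition state and the reactant, the quantity that fixes the rate constant. Its harmonic form stands as a barrier that comes to 26.7 kcal/mol above the reactant at its lowest located minimum, in free energy (harmonic, 1 atm) at ωB97M-V/def2-TZVP//B3LYP-D3(BJ)/def2-SVP in the gas phase. Treat the low modes after Grimme and you have a barrier that comes to 26.3 kcal/mol above the reactant at its lowest located minimum, in free energy (low modes after Grimme, 1 atm) at ωB97M-V/def2-TZVP//B3LYP-D3(BJ)/def2-SVP in the gas phase. What about the standard state? The switch brings a barrier that comes to 26.7 kcal/mol above the reactant at its lowest located minimum, in free energy (harmonic, 1 M) at ωB97M-V/def2-TZVP//B3LYP-D3(BJ)/def2-SVP in the gas phase and a barrier that comes to 26.3 kcal/mol above the reactant at its lowest located minimum, in free energy (low modes after Grimme, 1 M) at ωB97M-V/def2-TZVP//B3LYP-D3(BJ)/def2-SVP in the gas phase.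

From where do you count? Everything so far starts at the reactant at its lowest located minimum. The minimum at the reactant end of the path is a starting point of its own, and from it you get a barrier that comes to 28.1 kcal/mol above the minimum at the reactant end of the path, in electronic energy at ωB97M-V/def2-TZVP//B3LYP-D3(BJ)/def2-SVP in the gas phase.

Where does the step lead? The path ends with a reaction energy that comes to 0.7 kcal/mol between the minima at the two ends of the path, in electronic energy at ωB97M-V/def2-TZVP//B3LYP-D3(BJ)/def2-SVP in the gas phase. The second count gives a reaction energy that comes to 0.8 kcal/mol between the reactant and the product, each at its lowest located minimum, in electronic energy at ωB97M-V/def2-TZVP//B3LYP-D3(BJ)/def2-SVP in the gas phase. The calculation also holds a reaction energy that comes to 0.2 kcal/mol between the minima at the two ends of the path, in electronic energy at B3LYP-D3(BJ)/def2-SVP in the gas phase. The blind forecast of 4.0 kcal/mol for the reaction energy in electronic energy between the reactant and the product, each at its lowest located minimum at ωB97M-V/def2-TZVP//B3LYP-D3(BJ)/def2-SVP in the gas phase proved 3.2 kcal/mol too high.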